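In `CC[N:4]=[N+:3]=[N-:2].c1coc(C[C:6]#[CH:9])n1>>CC[n:4]1[n:3][n:2][c:6](Cc2ncco2)[cH:9]1` the bonds to be made are N4-C9 and N2-C6, and no bond between two atoms is lost. The step drawn here, read from left to right, is a 1,3-dipolar cycloaddition of an azide to an alkyne. The left side holds two molecules. One is ethyl azide, a chain of three nitrogens, N4, N3 and N2, drawn with the double bonds N4-N3 and N3-N2, a formal plus charge on N3 and a formal minus charge on N2. N4 carries the ethyl group. The other is a terminal alkyne: C9 carries a hydrogen, and C6, its partner in the triple bond C9-C6, carries a methylene group. That methylene links the alkyne to an oxazole, a five-membered ring with one oxygen and one nitrogen, at the ring carbon between those two atoms. The right side holds one molecule, a triazole whose ring runs N4, N3, N2, C6, C9. The new bond N4-C9 joins the nitrogen bearing the ethyl group to the alkyne carbon bearing the hydrogen. The new bond N2-C6 joins the end nitrogen of the chain to the alkyne carbon bearing the methylene. N4-N3, N3-N2 and C9-C6 are drawn as bonds of the triazole ring, and the triazole carries neither formal charge. All energies are electronic energies in the gas phase; each reaction energy is taken between the separate, relaxed molecules of the two sides; the geometries come from B3LYP-D3(BJ)/def2-SVP and stay the same at both levels. From B3LYP/def2-SVP to B3LYP-D3(BJ)/def2-SVP this step's reaction energy goes from -72.8 kcal/mol to -78.5 kcal/mol; the shift is -5.7 kcal/mol. For this class (427 counted steps), shifts run from -8.2 kcal/mol to -5.3 kcal/mol in eight cases of ten, with a median of -6.7 kcal/mol; this step is among those counted and lies inside that span. As to a further step of the class, its reaction energy at B3LYP/def2-SVP less 6.7 kcal/mol stands for the one at B3LYP-D3(BJ)/def2-SVP, with a margin of 1.5 kcal/mol, as far as that span reaches from the median; it is the shift's spread that the margin measures: how near either level comes to the true value is another matter. This step by the rule: -72.8 kcal/mol less 6.7 kcal/mol comes to -79.5 kcal/mol; the calculation at B3LYP-D3(BJ)/def2-SVP has -78.5 kcal/mol; the difference, 1.0 kcal/mol, is inside the margin.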